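Which bonds have to be made and broken here, and between which labelled atoms? Read them off this step with me: `N#[C:2][N:6](N)N[CH:5]=[O:8]>>N#[C:2][O:8][CH:5]1N[N:6]1N`. What is called its class here: steps of two public data sets, computed anew, whose bonds form, break and change in order between the same elements and in the same pattern as this one's.

You have two bonds to make, N6-C5 and C2-O8, and one to break, N6-C2, while C5-O8 drops to a single bond. Now, what are you looking at on the left? It is an open chain with no ring, and everything in it hangs on N6. That nitrogen carries three groups: the cyano group through C2, an amino group, and a second nitrogen that bears one hydrogen and links on to a formyl group. In that formyl group, C5 bears one hydrogen and a double bond to O8.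

How far apart are the atoms that have to meet? N6 and C5 have just that one nitrogen between them, and C2 and O8 stand four bonds apart as drawn. At the saddle point the reacting atoms form a ring of four atoms: N6, C5, O8 and C2.

And what is new on the right? You now have a three-membered ring, made of C5, N6 and the nitrogen that used to link them, and the cyano group sits on O8. C5 bears its hydrogen, O8 and two ring nitrogens, and N6 keeps its amino group. Do any formal charges appear? None, on either side, and the triple bond of the cyano group is drawn the same on both sides.

Barriers from the minimum at the reactant end of the path, in electronic energy, in the gas phase, on geometries optimised at B3LYP-D3(BJ)/def2-SVP. Between M06-2X/def2-TZVP and ωB97M-V/def2-TZVP this step's barrier moves by +0.1 kcal/mol: from 82.8 kcal/mol to 82.9 kcal/mol. Eight of ten of the 96 steps of its class computed alike show a move between -2.4 kcal/mol and +0.5 kcal/mol, with a median of -0.6 kcal/mol: this step lies inside that span. The barrier at M06-2X/def2-TZVP with the class's median added came within 1.8 kcal/mol of the barrier at ωB97M-V/def2-TZVP in eight of ten or more of these steps: allow for as much on a next step of the class. For this step too the sum came within the allowance: 82.2 kcal/mol, 0.7 kcal/mol from its barrier at ωB97M-V/def2-TZVP; with nothing added the two barriers lie 0.1 kcal/mol apart; this step is itself among the 96 steps counted.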